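`[CH:2]#[N+:9][CH2-:6].COC[C:3]#[N:7]>>COC[C:3]1=[N:7][CH2:6][N:9]=[CH:2]1`

`CC[C:2]#[N+:9][CH2-:6].COC[C:3]#[N:7]>>CC[C:2]1=[N:9][CH2:6][N:7]=[C:3]1COC`

The pair shown is made of two reactions of a single class: from left to right as drawn, a 1,3-dipolar cycloaddition of a nitrile ylide to a cyano group each time.

C2 carries a hydrogen atom in the hydrogen member and an ethyl group in the ethyl member, and that is the single change between the two reactions as drawn. The left-hand side of each holds two separate molecules. One is a nitrile ylide, with a triple bond between C2 and N9, a positive formal charge on N9 and a negative one on the methylene carbon C6. The other is a nitrile whose cyano group, C3 triple-bonded to N7, has a methoxymethyl group on C3. The right-hand side of each holds one neutral molecule with a five-membered ring of C2, C3, N7, C6 and N9. In both members, C2-C3 forms, joining the carbon end of the ylide to the nitrile carbon, and C6-N7 forms, joining its methylene end to the nitrile nitrogen. C3-N7 drops to a double bond, the triple bond between C2 and N9 is drawn as a double bond in the ring, and the two formal charges are gone. The changed group sits directly on C2 on both sides, on an atom whose bonds change.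

A difference of 1.0 kcal/mol or less is too close to call; above that, the lower reaction energy is the more negative or less positive one; structures are not part of the comparison: reactants and products are those optimised at B3LYP-D3(BJ)/def2-SVP for both levels; the reaction energies compared are electronic ones, for the gas phase; both reaction energies are defined alike: the difference between the separate, relaxed molecules of the two sides, with the left-hand side subtracted.

For the reaction energy at B3LYP/def2-SVP the calculation returns -57.9 kcal/mol for the hydrogen member and -59.0 kcal/mol for the ethyl member, so that the ethyl member lies 1.1 kcal/mol lower.

The hydrogen member's reaction energy at B3LYP-D3(BJ)/def2-SVP amounts to -62.7 kcal/mol, the ethyl member's to -64.5 kcal/mol; the ethyl member's reaction energy is the lower of the two, by 1.8 kcal/mol.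

Subtracting the hydrogen member's reaction energy from the ethyl member's gives the energy of a formal exchange: the ethyl member's reaction forwards, the hydrogen member's backwards.

Between B3LYP/def2-SVP and B3LYP-D3(BJ)/def2-SVP the shifts in reaction energy are -4.8 kcal/mol for the hydrogen member, -5.5 kcal/mol for the ethyl member; that takes the difference from -1.1 kcal/mol to -1.8 kcal/mol: a change of 0.7 kcal/mol.

In this class, where 38 pairs of 30 reactions are counted, one reaction energy shifts by 6.1 kcal/mol and a pair's difference by 0.9 kcal/mol (median sizes); in eight pairs out of ten the difference changes by 1.8 kcal/mol at most; a lower member can be named at B3LYP/def2-SVP in 31 pairs: at B3LYP-D3(BJ)/def2-SVP the same member is lower in 21, the other in 1, and the call is too close in 9; this pair is part of that count.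

If a further pair from the class is to be judged, no correction is applied: the difference at B3LYP/def2-SVP is taken over at B3LYP-D3(BJ)/def2-SVP, and eight times out of ten that misses by 1.8 kcal/mol or less; the ranking is kept in 21 of 31 ranked pairs; one reaction energy alone shifts by 6.1 kcal/mol in the median, at least double the 0.9 kcal/mol of a difference; whether either level is right in itself, these counts do not say.

In this pair the difference changes by 0.7 kcal/mol, within the rule's 1.8 kcal/mol; the ethyl member stays the lower member, at B3LYP/def2-SVP and at B3LYP-D3(BJ)/def2-SVP.

How often such an estimate holds was counted on some computed cases of the class; for further cases it may hold less often.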